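`C[C:10]1=[CH:5][C@H:9]2[C:3](=O)[O:7][C@:11]1(C(F)(F)F)[CH:8]=[CH:2]2`

Two bridged lactones, and on the drawing the one thing that differs is the group on C11. One is `C[C:10]1=[CH:5][C@@H:9]2[CH:2]=[CH:8][C@@:11]1(C(F)(F)F)[O:7][C:3]2=O`, with a trifluoromethyl group there; the other is `CO[C@@:11]12[CH:8]=[CH:2][C@@H:9]([CH:5]=[C:10]1C)[C:3](=O)[O:7]2`, with a methoxy group. In both, C11 also holds the ring oxygen O7, and its neighbour C10 carries a methyl group. The reaction as drawn for the trifluoromethyl member is `C[C:10]1=[CH:5][C@H:9]2[C:3](=O)[O:7][C@:11]1(C(F)(F)F)[CH:8]=[CH:2]2>>O=[C:3]=[O:7].C[c:10]1[c:11](C(F)(F)F)[cH:8][cH:2][cH:9][cH:5]1`. Two bonds break, C9-C3 and C11-O7, and C3 leaves with O7 as carbon dioxide. What stays behind is a benzene ring with the methyl group and the group from C11 on adjacent carbons. The varied group sits directly on an atom that loses a bond, and C9, the other ring carbon that loses one, lies across the ring from it.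

The forecaster reasoned that stretching C11-O7 would leave partial positive character on C11. A methoxy group was expected to feed that centre through its lone pairs. A trifluoromethyl group was thought to pull density away from C11 and to resist that charge. The forecaster concluded that the methoxy member would have the lower barrier by a clear margin.

Here the level is ωB97M-V/def2-TZVP//B3LYP-D3(BJ)/def2-SVP in the gas phase, energies are told in electronic energy and a barrier is measured from the reactant at its lowest located minimum, save where something else is named. On the direction of the effect, the blind forecast that the methoxy member would have the lower barrier holds: the barrier in electronic energy above the reactant at its lowest located minimum at ωB97M-V/def2-TZVP//B3LYP-D3(BJ)/def2-SVP in the gas phase for the trifluoromethyl member, 21.6 kcal/mol, is higher than that for the methoxy member, 11.5 kcal/mol. The blind forecast of 4.0 kcal/mol for the gap by which the methoxy member would lie below the other, both barriers taken in electronic energy above the reactant at its lowest located minimum at ωB97M-V/def2-TZVP//B3LYP-D3(BJ)/def2-SVP in the gas phase, came out 6.1 kcal/mol too small. Read from one member to the other, the barrier in electronic energy above the reactant at its lowest located minimum at ωB97M-V/def2-TZVP//B3LYP-D3(BJ)/def2-SVP in the gas phase of the methoxy member lies 10.1 kcal/mol below that of the trifluoromethyl member.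

Now to the two transition states themselves. The bond orders are of Wiberg's kind, in the IAO basis, at B3LYP-D3(BJ)/def2-SVP. The transition state is early in both members. The group stands on C11. The bond to ask about next is C11-O7, the one attached to that carbon. The share of its change in bond order that C11-O7 has made at the transition state of the trifluoromethyl member, 51%, and that at the transition state of the methoxy member, 50%, are about the same. Then comes C9-C3, at the other bridgehead. The share of its change in bond order that C9-C3 has made at the transition state of the methoxy member, 18%, is smaller than that at the transition state of the trifluoromethyl member, 29%. With both breaking bonds counted, the mean share of their change in bond order that the two breaking bonds have made at the transition state of the trifluoromethyl member, 40%, is larger than that at the transition state of the methoxy member, 34%. Each member also has its own sequence: at the transition state of the trifluoromethyl member, C11-O7 is further along than C9-C3, and at the transition state of the methoxy member, C11-O7 is further along than C9-C3. As for how evenly the two bonds change, the synchronicity at the transition state of the trifluoromethyl member, 0.73, is larger than that at the transition state of the methoxy member, 0.53.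

At the end of the step, with carbon dioxide gone, the reaction energy in electronic energy between the separate, relaxed molecules of the two sides at ωB97M-V/def2-TZVP//B3LYP-D3(BJ)/def2-SVP in the gas phase for the methoxy member, -40.3 kcal/mol, is higher than that for the trifluoromethyl member, -44.6 kcal/mol. The functional used for the geometries offers a second pair of barriers to set beside the first: the barrier in electronic energy above the reactant at its lowest located minimum at B3LYP-D3(BJ)/def2-SVP in the gas phase for the trifluoromethyl member, 16.1 kcal/mol, is higher than that for the methoxy member, 7.6 kcal/mol.

Does the barrier go along with how far C9-C3 has come at the transition state?

In this pair the lower barrier in electronic energy above the reactant at its lowest located minimum at ωB97M-V/def2-TZVP//B3LYP-D3(BJ)/def2-SVP in the gas phase goes with the smaller share of its change in bond order that C9-C3 has made at the transition state.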